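`C[C:4](=O)[C@:7]1(C)[CH:3]=[CH:8][C:2](c2ccccn2)=[CH:9]1`

On C7 of the reactant sit an acetyl group, attached through its carbonyl carbon C4, and a methyl group; C3 and C9, the two ring neighbours of C7, carry one hydrogen each, and the pyridyl ring hangs on C2, reached from C7 through C9. The reaction as drawn: `C[C:4](=O)[C@:7]1(C)[CH:3]=[CH:8][C:2](c2ccccn2)=[CH:9]1>>C[C:4](=O)[C@H:3]1[C:7](C)=[CH:9][C:2](c2ccccn2)=[CH:8]1`. As drawn, from left to right, this step is a [1,5]-sigmatropic shift of an acyl group around a cyclopentadiene ring.

Reactant first, for my own bookkeeping: `C[C:4](=O)[C@:7]1(C)[CH:3]=[CH:8][C:2](c2ccccn2)=[CH:9]1` has a ring of five carbons, running C7, C3, C8, C2, C9 and back to C7. C7 is the one saturated ring carbon and has no hydrogen: its four neighbours are C3, C9, the acetyl carbon C4 and the methyl carbon, and it is the stereocentre as drawn. The ring double bonds are C3-C8 and C2-C9. C8 carries one hydrogen and lies between C3 and C2. The pyridyl ring is joined to C2 through the carbon next to its nitrogen.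

Now the changes. C4-C7 breaks and C4-C3 forms, so the acetyl group leaves C7 for its ring neighbour C3, keeping its oxygen and its methyl group on C4. C3-C8 drops to a single bond, and so does C2-C9. C7-C9 rises to a double bond, and C8-C2 rises to a double bond. In the product `C[C:4](=O)[C@H:3]1[C:7](C)=[CH:9][C:2](c2ccccn2)=[CH:8]1`, C3 is the saturated ring carbon and the new stereocentre, bearing the acetyl group and its hydrogen, while C7 keeps its methyl group as a doubly bonded ring carbon.

Electronic energies in the gas phase, barriers from the reactant at its lowest located minimum; both levels on geometries from B3LYP-D3(BJ)/def2-SVP. 26.3 kcal/mol at B3LYP/def2-SVP, 26.9 kcal/mol at B3LYP-D3(BJ)/def2-SVP: this step's barrier moves by +0.6 kcal/mol between the two. For that change the class's median is +0.4 kcal/mol over 136 steps computed alike; eight of ten lie between -0.3 kcal/mol and +1.2 kcal/mol; this step lies inside that span. The class's median move, +0.4 kcal/mol, is small: what counts on a next step of this class computed alike is the allowance: the barrier at B3LYP/def2-SVP with the median added came within 0.8 kcal/mol of the barrier at B3LYP-D3(BJ)/def2-SVP in eight of ten or more of these steps. On this step itself 26.3 kcal/mol with the median added gives 26.7 kcal/mol, 0.2 kcal/mol from the 26.9 kcal/mol at B3LYP-D3(BJ)/def2-SVP: within that allowance; without the median added the miss is 0.6 kcal/mol; this step is one of the 136 steps counted.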